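What sits at the reacting atoms of `C[C:5]#[N+:3][CH-:8]/[C:9](C)=[C:1](/c1ccncc1)[CH3:4]>>C/[CH:5]=[N:3]/[CH:8]=[C:9](/C)[C:1](c1ccncc1)=[CH2:4]`? On C5 you find a methyl group and a triple bond to N3, which carries the formal positive charge; the formal negative charge stands on C8, the other neighbour of N3. C8 is bonded to C9, and C9 bears a methyl group and a double bond to C1. And C1? It carries a pyridyl group, joined through the ring carbon opposite the ring nitrogen, and the methyl carbon C4, which holds H4. The step drawn here, read from left to right, is a [1,6] shift of hydrogen from a methyl group, cis to the dipole on the far carbon of the vinyl group, to the nitrile carbon of a C-vinyl nitrile ylide, giving a 2-azatriene. Which bonds change? H4-C4 breaks and H4-C5 forms. C1-C9 drops to a single bond, and C4-C1 and C9-C8 each rise to a double bond. What do you get? The product is drawn with no formal charges: C5 now bears the former H4 beside its methyl group and is double-bonded to nitrogen, and C4 has become a methylene end on C1. Electronic energies in the gas phase, barriers from the reactant at its lowest located minimum; both levels on geometries from B3LYP-D3(BJ)/def2-SVP. +1.2 kcal/mol: by so much this step's barrier moves from B3LYP-D3(BJ)/def2-SVP, 11.7 kcal/mol, to B3LYP-D3(BJ)/def2-TZVP, 12.9 kcal/mol. In its class 166 steps are computed alike, median move +1.4 kcal/mol; eight of ten are found in the span from +1.1 kcal/mol to +1.7 kcal/mol: this step lies inside that span. For a next step computed alike, put the B3LYP-D3(BJ)/def2-TZVP barrier at the B3LYP-D3(BJ)/def2-SVP barrier plus the class's median, allowance 0.3 kcal/mol: it held in eight of ten or more of these steps. With no median added, this step's two barriers, 11.7 kcal/mol and 12.9 kcal/mol, are 1.2 kcal/mol apart; the sum comes to 13.1 kcal/mol with the median, 0.2 kcal/mol away: within the allowance. The 166 steps counted do not include this step.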